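Problem as set. The step is `N[C:3](N)([N:2]=[CH2:9])[NH2:6]>>N[C:3](N)=[N:2][CH2:9][NH2:6]`: an amino group leaves one carbon of the reactant `C=NC(N)(N)N` and sits on another carbon in the product `NCN=C(N)N`. How high is the barrier, and which of the two bonds to the migrating nitrogen is further along at the transition state? For the convention, energies are given in electronic energy at B3LYP-D3/TZVP in the gas phase, unless something else is named, and a barrier is counted from the reactant as the data set optimised it on its own. The energies are the RGD1 data set's own, at B3LYP-D3/TZVP; the set assigned the saddle point to this reaction with a trained classifier and reports no path followed from it at a DFT level; bond orders and charges are ours, at B3LYP-D3(BJ)/def2-SVP on the data set's geometries. The data set lists this step in the opposite direction: the side told here as the reactant is the one that it lists as the product, and the barrier told here is counted from the data set's own energies of the saddle point and of that side.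

Solution, reading the drawings to begin with. In the reactant C3 carries four nitrogens: three amino groups, one of them N6, and the imine nitrogen N2. N2 is double-bonded to the methylene carbon C9. In the product N6 sits on C9, C9 is singly bonded to N2, and N2 is double-bonded to C3, which keeps its other two amino groups. So C3-N6 breaks and C9-N6 forms. Alongside, C3-N2 rises to a double bond and C9-N2 drops to a single bond. The reacting atoms C3, N2, C9 and N6 make a ring of four at the saddle point, so this is a shift of the amino group across three atoms within one molecule.

What would one guess from the drawings alone? The forecaster reasoned that a carbon bearing four nitrogens is weakly bound, and it reasoned that the two amino groups staying on C3 could push electron density toward the new double bond as N6 leaves. Loosening C3-N6 should then be cheap. The forecaster thought that the unsubstituted methylene carbon would take up the lone pair of N6 readily. The forecaster judged that the product side would be the lower one, and it expected both bonds to N6 to be long at the transition state. The forecaster pictured N6 roughly equidistant from the two carbons, with the contact to C9 expected to be the somewhat longer one. Against all this the forecaster argued that a four-membered arrangement would force an awkward angle of attack, so the barrier was expected to be out of reach at room temperature but not extreme.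

Now the height. The calculation gives a barrier in electronic energy at B3LYP-D3/TZVP in the gas phase (above the reactant as the data set optimised it on its own) that comes to 53.8 kcal/mol. On the barrier: the blind forecast of 35.0 kcal/mol for the barrier in electronic energy at B3LYP-D3/TZVP in the gas phase (above the reactant as the data set optimised it on its own) was 18.8 kcal/mol too low. For the balance of the two sides the calculation gives a reaction energy of -15.4 kcal/mol in electronic energy at B3LYP-D3/TZVP in the gas phase (between the molecules of the two sides, each as the data set optimised it on its own). The way back then has a reverse barrier of 69.2 kcal/mol in electronic energy at B3LYP-D3/TZVP in the gas phase (above the product as the data set optimised it on its own).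

Next the geometry of the four-membered ring. The calculated saddle point shows C3-N6 at 1.60 Å and C9-N6 at 1.77 Å at the transition state. On the breaking bond: the forecast of 1.95 Å for C3-N6 was 0.35 Å too long. On the forming bond: the forecast of 2.05 Å for C9-N6 was 0.28 Å too long.

Lengths of a breaking and a forming bond do not by themselves say how far each has changed, so I need bond orders. Note to self on definitions: charges are IAO charges and bond orders are Wiberg bond orders in the IAO basis, at B3LYP-D3(BJ)/def2-SVP on the data set's geometries. The calculation gives a bond order of 0.79 for C3-N6 at the transition state and a bond order of 0.64 for C9-N6. As shares of the change between reactant and product: C3-N6 has made 21% of its change in bond order, and C9-N6 has made 64% of its change in bond order. On the comparison that the problem asks for: at the transition state, C9-N6 is further along than C3-N6. The two bonds through N2 are the other side of the ring, and there the calculation gives a bond order of 1.07 for C3-N2 at the transition state and a bond order of 1.31 for C9-N2. On the position overall: the two forming and breaking bonds have made 43% of their change in bond order on average, and this is a central transition state.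

The answer: a barrier of 53.8 kcal/mol in electronic energy at B3LYP-D3/TZVP in the gas phase (above the reactant as the data set optimised it on its own); C9-N6 further along than C3-N6 at the transition state.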